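`C/[N+:1]([O-:8])=[CH:5]/c1ccccc1F.N#CC[C:4]#[CH:6]`

I read the groups off the drawing. C5, the nitrone carbon, carries a 2-fluorophenyl ring in one reaction and a tert-butyl group in the other. Its neighbour N1 carries a methyl group and O8, and O8 has the formal negative charge. The alkyne carries a cyanomethyl group on C4 and a hydrogen on C6.

The 2-fluorophenyl member is drawn as `C/[N+:1]([O-:8])=[CH:5]/c1ccccc1F.N#CC[C:4]#[CH:6]>>C[N:1]1[O:8][CH:6]=[C:4](CC#N)[C@H:5]1c1ccccc1F`. The tert-butyl member is drawn as `CC(C)(C)/[CH:5]=[N+:1](/C)[O-:8].N#CC[C:4]#[CH:6]>>CC(C)(C)[C@H:5]1[N:1](C)[O:8][CH:6]=[C:4]1CC#N`. The alkyne in both is `C#CCC#N`. That group on C5 is the one change.

Now the bonds. C5-C4 forms and O8-C6 forms. C5-N1 drops to a single bond, and C4-C6 drops from a triple to a double bond. N1, O8, C6, C4 and C5 close into a ring of five atoms. The varied group sits directly on C5, one end of a new bond.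

What would the structures alone lead me to think? The forecaster reasoned that the crucial question would be how each group affects C5-C4. The forecaster pictured the tert-butyl methyls forced toward the approaching alkyne and its side chain. It expected that to cost energy at the transition state. The forecaster reasoned that the flat 2-fluorophenyl ring could rotate to keep out of the way of the alkyne. It expected the pi system of the ring to help C5 through its change of hybridization. Conjugation in the starting aryl nitrone and the ortho fluorine were expected to offset this only in part. The forecaster concluded that the 2-fluorophenyl member would have the lower barrier. It also guessed a figure for the gap.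

The setting, unless another is named: electronic energy, ωB97M-V/def2-TZVP//B3LYP-D3(BJ)/def2-SVP, the gas phase, with a barrier measured from the separated molecules. The blind forecast that the 2-fluorophenyl member would have the lower barrier holds: the barrier in electronic energy above the separated molecules at ωB97M-V/def2-TZVP//B3LYP-D3(BJ)/def2-SVP in the gas phase for the tert-butyl member, 14.6 kcal/mol, is higher than that for the 2-fluorophenyl member, 12.8 kcal/mol. On the size of the gap, the blind forecast of 2.0 kcal/mol for the gap by which the 2-fluorophenyl member would lie below the other, both barriers taken in electronic energy above the separated molecules at ωB97M-V/def2-TZVP//B3LYP-D3(BJ)/def2-SVP in the gas phase, came out 0.2 kcal/mol too large, which counts as a hit. In the calculation, the barrier in electronic energy above the separated molecules at ωB97M-V/def2-TZVP//B3LYP-D3(BJ)/def2-SVP in the gas phase of the 2-fluorophenyl member lies 1.8 kcal/mol below that of the tert-butyl member.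

Now I open each transition state. The varied group stands on C5. The bond to ask about now is C5-C4. C5-C4 at the transition state of the tert-butyl member, 2.31 Å, is longer than that bond at the transition state of the 2-fluorophenyl member, 2.22 Å. I take that and move on. Then O8-C6, the bond at the other end of the alkyne. O8-C6 at the transition state of the tert-butyl member, 2.06 Å, is longer than that bond at the transition state of the 2-fluorophenyl member, 2.01 Å.

The charges are IAO charges and the bond orders are of Wiberg's kind, in the IAO basis, at B3LYP-D3(BJ)/def2-SVP. How evenly do the two new bonds move in each member? O8-C6 and C5-C4 are about equally far along at the transition state of the 2-fluorophenyl member. O8-C6 and C5-C4 are about equally far along at the transition state of the tert-butyl member. And where on the path does each saddle point sit? The transition state is early in both members.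

I turn to the reacting carbons. The two members are about the same in the charge on C5 and the charge on C6, all at the transition state. At C4, the charge on C4 at the transition state of the 2-fluorophenyl member, -0.10 e, is more positive than that at the transition state of the tert-butyl member, -0.13 e.

Where does the step end? The reaction energy in electronic energy between the separate, relaxed molecules of the two sides at ωB97M-V/def2-TZVP//B3LYP-D3(BJ)/def2-SVP in the gas phase for the 2-fluorophenyl member, -49.5 kcal/mol, is higher than that for the tert-butyl member, -53.2 kcal/mol.

The geometry calculation has its own pair of barriers. The barrier in electronic energy above the separated molecules at B3LYP-D3(BJ)/def2-SVP in the gas phase for the 2-fluorophenyl member, 8.4 kcal/mol, is lower than that for the tert-butyl member, 9.8 kcal/mol.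

Does the C5-C4 distance at the transition state go along with the barrier here?

In this pair the lower barrier in electronic energy above the separated molecules at ωB97M-V/def2-TZVP//B3LYP-D3(BJ)/def2-SVP in the gas phase goes with the shorter C5-C4 distance at the transition state.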